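Notes to self: start at the reactant end of the path, before any bond has started to change. The reaction as drawn is `[BH3-:6][NH3+:9].Clc1ccc(C[CH:1]=[O:7])cc1>>[BH2:6][NH2:9].Clc1ccc(C[CH2:1][OH:7])cc1`. As drawn, from left to right, this step is a transfer of two hydrogens from an amine borane to a carbonyl group.

Left side, one partner: `[BH3-:6][NH3+:9]`, ammonia borane. Boron B6 and nitrogen N9 are joined by a single bond. B6 carries three hydrogens and a formal negative charge; N9 carries three hydrogens and a formal positive charge. Of those six hydrogens, two are on the move: H6 on B6 and H9 on N9. The other four stay in place, two on boron and two on nitrogen.

The other partner: `Clc1ccc(C[CH:1]=[O:7])cc1`, an aldehyde. C1 is the carbonyl carbon, double-bonded to O7. Besides O7, C1 bears one hydrogen and a methylene group. That methylene links C1 to a six-membered benzene ring, and the ring carries a chlorine para to the methylene. Worth keeping straight: the ring sits one carbon away from C1, with the methylene between them. O7 bears nothing but C1 at this end of the path.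

Now the bookkeeping, atom by atom. Two bonds form: H9-O7 and H6-C1. Two bonds break: H9-N9 and B6-H6. Hydrogen H6 goes from boron to carbon, and hydrogen H9 goes from nitrogen to oxygen, all in the same step. C1-O7 drops to a single bond. B6-N9 is drawn as a single line on both sides of the arrow, while the two formal charges on B6 and N9 are gone from the product as drawn.

Right side: `[BH2:6][NH2:9]` is the neutral boron-nitrogen fragment, with two hydrogens left on B6 and two on N9. Next to it stands `Clc1ccc(C[CH2:1][OH:7])cc1`, an alcohol. There C1 bears the former H6, its original hydrogen, the methylene and O7, and O7 bears the former H9. The methylene, the benzene ring and the chlorine come through the step as drawn, untouched.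

At B3LYP-D3(BJ)/def2-SVP in the gas phase: electronic energies, counted from the complex of the two partners; a bond's progress is the share made of its change in Wiberg bond order between the path's two ends. The step has a barrier of 9.1 kcal/mol and a reaction energy of -18.4 kcal/mol. At the saddle point H9-O7 measures 1.38 Å (bond order 0.29), H6-C1 measures 1.37 Å (bond order 0.44), H9-N9 measures 1.15 Å (bond order 0.60) and B6-H6 measures 1.38 Å (bond order 0.50). The 97 steps of its class, computed alike, have a median of 38% for how far the four forming and breaking bonds have come at the saddle point, and eight of ten lie between 35% and 41%; here it is 39% on the mean: this step lies inside that span. Of these steps the half with a reaction energy of -15.3 kcal/mol or under has its saddle points at a median of 38%, the other half at 39%: within a point of each other: in this class the two halves do not part; this step is of the more downhill half. Taken class by class, 87 classes computed alike: the classes' saddle points lie at a median of 27% in the third with the most downhill median reaction energies (-107.9 kcal/mol to -31.5 kcal/mol), 39% in the middle third, 51% in the third at the uphill end (-9.5 kcal/mol to +39.7 kcal/mol); this step's class, at -15.3 kcal/mol, belongs to the middle third; for related steps textbooks know this direction, the more downhill the earlier the saddle point, as the Hammond postulate. On a next step of this step's class allow for 3 points to either side of the class's median: eight of ten or more of its steps lie within that.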